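Start with what is drawn. The alkene `C/[CH:2]=[CH:5]/Sc1ccccc1` has a methyl group on C2 and a phenylthio group on C5, placed trans across the double bond. Its partner `[CH2:8]=[N+:3]=[N-:4]` has a bare methylene end, C8, then N3, then the terminal nitrogen N4. In the product `C[C@H:2]1[N:4]=[N:3][CH2:8][C@@H:5]1Sc1ccccc1` a ring of five atoms has closed. C8-C5 forms and N4-C2 forms, while C5-C2 and C8-N3 each drop to a single bond.

How high would the climb be? The forecaster reasoned that the sulfur group should help the alkene somewhat through its polarizability, but that it would not act as a strong withdrawing group. It thought the methyl group on C2 would work against a nucleophilic dipole. From that it expected a barrier of the sort it judged typical for a disubstituted alkene with mild activation. For the reaction energy, the forecaster argued that trading two pi bonds for two sigma bonds should release a good deal of energy, and that the conjugation given up at sulfur would cost next to nothing.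

Before any energy, the convention: the level is ωB97M-V/def2-TZVP//B3LYP-D3(BJ)/def2-SVP in the gas phase and the energies are given in electronic energy, unless something else is named; a barrier is counted from the separated molecules. For this saddle point the calculation gives a 16.7 kcal/mol barrier in electronic energy above the separated molecules at ωB97M-V/def2-TZVP//B3LYP-D3(BJ)/def2-SVP in the gas phase. The blind forecast of 20.0 kcal/mol for the barrier in electronic energy above the separated molecules at ωB97M-V/def2-TZVP//B3LYP-D3(BJ)/def2-SVP in the gas phase was 3.3 kcal/mol too high. Across the whole step it finds a reaction energy in electronic energy between the separate, relaxed molecules of the two sides at ωB97M-V/def2-TZVP//B3LYP-D3(BJ)/def2-SVP in the gas phase that comes to -37.9 kcal/mol. On that side of the ledger, the blind forecast of -35.0 kcal/mol for the reaction energy in electronic energy between the separate, relaxed molecules of the two sides at ωB97M-V/def2-TZVP//B3LYP-D3(BJ)/def2-SVP in the gas phase was 2.9 kcal/mol too high.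

That first figure is only one way of quoting the same saddle point. Take the kind of energy to begin with. With the vibrations counted in, going from electronic energy to electronic energy with zero-point energy at B3LYP-D3(BJ)/def2-SVP in the gas phase raises the barrier, counted from the separated molecules, by 1.9 kcal/mol. With the thermal terms, going from electronic energy to enthalpy at B3LYP-D3(BJ)/def2-SVP in the gas phase moves the barrier, counted from the separated molecules, by 1.0 kcal/mol, which counts as about the same. The free energy of activation is the free energy of the transition state minus that of the starting point, with thermal and entropy terms included, and it is the quantity that goes into a rate. Here going from electronic energy to free energy (harmonic, 1 atm) at B3LYP-D3(BJ)/def2-SVP in the gas phase raises the barrier, counted from the separated molecules, by 13.7 kcal/mol. Treating the soft vibrations differently, going from electronic energy to free energy (low modes after Grimme, 1 atm) at B3LYP-D3(BJ)/def2-SVP in the gas phase raises the barrier, counted from the separated molecules, by 14.1 kcal/mol. Changing the standard state, the result is a 28.5 kcal/mol barrier in free energy (harmonic, 1 M) above the separated molecules at ωB97M-V/def2-TZVP//B3LYP-D3(BJ)/def2-SVP in the gas phase.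

The other choice is where the count begins. The two molecules can first settle into a complex, and from there the same saddle point stands as a 20.3 kcal/mol barrier in electronic energy above the complex of the two partners at ωB97M-V/def2-TZVP//B3LYP-D3(BJ)/def2-SVP in the gas phase. In free energy that zero yields a 25.4 kcal/mol barrier in free energy (harmonic, 1 M) above the complex of the two partners at ωB97M-V/def2-TZVP//B3LYP-D3(BJ)/def2-SVP in the gas phase. At the level of the geometry, counted from the complex of the two partners the barrier in electronic energy at B3LYP-D3(BJ)/def2-SVP in the gas phase is 5.4 kcal/mol higher than counted from the separated molecules. One caution: in a basis of this size each partner borrows the other's basis functions once the two are close, which lowers the complex and the transition state by a few kcal/mol against the separated molecules (basis-set superposition).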